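The ring of `C[C:3]1=[C:9](C)[C@H:6](c2ccoc2)[C:8]1=O` has four members, C3, C9, C6 and C8, and each of them carries something outside the ring. C3 bears a methyl group and C9 a second methyl group, and these two ring carbons are joined by the double bond. C6 bears one hydrogen and a furan ring, attached through a furan carbon that has no bond to the furan oxygen; C6 is the one stereocentre of the molecule as drawn. C8 bears the carbonyl oxygen and links C6 to C3.

The right side of the arrow holds `C[C:3](/[C:9](C)=[CH:6]/c1ccoc1)=[C:8]=O`.

The step drawn here, read from left to right, is an electrocyclic ring opening of a cyclobutenone to a vinylketene.

Which bond of the ring is lost? C8-C6 breaks. It is the single bond between the carbonyl carbon and the carbon that holds the furan ring, and the four-membered ring is gone with it. The furan ring is untouched: none of its bonds stands among the changes, and neither do the bonds to the methyl groups.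

What becomes of the three remaining bonds of the ring? C8-C3 rises to a double bond, and C8 now has two double bonds, one to C3 and one to its oxygen: this is the ketene unit, with the first methyl group on C3. C9-C6 rises to a double bond, and C6 now bears its hydrogen and the furan ring at one end of an open-chain alkene, with the second methyl group at the other end on C9. C3-C9 drops to a single bond, the link between the ketene unit and the alkene.

B3LYP-D3(BJ)/def2-SVP, gas phase, for energies, geometries and harmonic frequencies alike; in this class one molecule passes through the saddle point, and both barriers count from the minimum at the reactant end of the path. Vibrations keep half a quantum each even at absolute zero: the zero-point energy; its change on the way to the saddle point goes into the barrier. A correction of -1.6 kcal/mol leads from 23.0 kcal/mol in electronic energy to 21.4 kcal/mol with zero-point energy. 96 reactions of the class are counted: their median correction is -1.6 kcal/mol, and four of five run from -1.8 kcal/mol to -1.4 kcal/mol. Among these reactions a correction of -1.6 kcal/mol brought the electronic barrier to the one with zero-point energy, within a margin of 0.2 kcal/mol, in at least four cases in five. For this reaction the median correction gives 21.4 kcal/mol, the computed barrier 21.4 kcal/mol: a gap of 0.0 kcal/mol, inside the margin.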